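The bonds to be made and broken are those of `C[S@@:6](=[N:2]S(=O)(=O)C(F)F)[C:7](C)(C)[CH3:8]>>C[S:6][NH:2]S(=O)(=O)C(F)F.C[C:7](C)=[CH2:8]`: H8 passes from C8 to N2 as H8-C8 breaks and H8-N2 forms, and C7-S6 breaks in the same step. The reactant is a sulfilimine. Its sulfur, S6, is drawn as a stereocentre and carries a methyl group, a tert-butyl group attached through C7, and a double bond to N2. On N2 stands a difluoromethylsulfonyl group, with the sulfonyl sulfur bonded directly to the nitrogen and two fluorines on the carbon beyond it. C7 is the quaternary carbon of the tert-butyl group, joined to S6, to two methyl groups and to C8, which is the third methyl carbon of that group and bears H8 among its three hydrogens. Read along the bonds, the reacting atoms form the chain H8, C8, C7, S6, N2. Two molecules result. C8-C7 rises to a double bond in isobutene, one of the products. The other is a sulfenamide, in which S6 is joined to N2 by a single bond and N2 now bears the former H8.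

For this reaction's class there is a card (the numbers of one class's reactions, counted together), made from 40 reactions that we computed ourselves; as drawn, each is a syn elimination of a sulfilimine over five centres, the nitrogen taking the beta hydrogen, giving an alkene and a sulfenamide; these reactions all start from an N-acylsulfilimine with an ethyl group or a tert-butyl group on sulfur, or an N-sulfonylsulfilimine with an ethyl group or a tert-butyl group on sulfur. Energies are electronic energies at ωB97M-V/def2-TZVP//B3LYP-D3(BJ)/def2-SVP in the gas phase; a barrier counts from the minimum at the reactant end of the path. With 33.9 kcal/mol as their median, eight of ten of the card's barriers fall between 30.0 kcal/mol and 35.7 kcal/mol. The card checks itself: one member is left out and estimated by the median of the rest, and so each in turn; the mean miss is 1.7 kcal/mol, and for 70% of the members the estimate comes within two kcal/mol. For this reaction, left out of the count, the card says 34.0 kcal/mol. The barrier that the calculation finds for this reaction is 32.9 kcal/mol. This barrier lies inside the span in which eight of ten of the card's barriers lie. At 1.1 kcal/mol too high, the estimate's miss is smaller than the card's mean error of 1.7 kcal/mol. At the saddle point, H8-N2 spans 1.40 Å to 1.47 Å over the card's middle eight tenths, is estimated at 1.43 Å and calculated at 1.46 Å; H8-C8 spans 1.25 Å to 1.30 Å over the card's middle eight tenths, is estimated at 1.28 Å and calculated at 1.25 Å; C7-S6 spans 2.39 Å to 2.55 Å over the card's middle eight tenths, is estimated at 2.41 Å and calculated at 2.58 Å.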